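`C[N:2]([CH3:5])[CH2:6][O:4]N`

Four bonds are at issue here, C5-O4, C5-N2, C6-O4 and C6-N2, in the reaction `C[N:2]([CH3:5])[CH2:6][O:4]N>>C[N:2]=[CH2:6].N[O:4][CH3:5]`. The steps of one class all share one pattern of changing bonds between the same elements; in this step a carbon-oxygen bond forms, a carbon-nitrogen bond breaks, a carbon-oxygen bond breaks and a carbon-nitrogen single bond becomes a double bond; the members are steps that start from one molecule, taken from two public data sets and computed anew. Membership goes by the changing bonds and by which of them share an atom, not by what else the molecule bears; the largest member has 10 non-hydrogen atoms. The reactant `C[N:2]([CH3:5])[CH2:6][O:4]N` is a single open-chain molecule with no formal charge. Its nitrogen N2 is a tertiary amine centre with three carbon neighbours: an unlabelled methyl group, the methyl carbon C5 and the methylene carbon C6. C6 bears two hydrogens and joins N2 to the oxygen O4. O4 has an amino group as its second neighbour. At C5, the bond C5-N2 breaks and the new bond C5-O4 forms, which hands this methyl group from N2 to O4. At C6, the bond C6-O4 breaks and C6-N2 rises to a double bond. At the saddle point, the reacting atoms N2, C5, O4 and C6 form a ring of four atoms. The one molecule ends as two: the imine `C[N:2]=[CH2:6]`, with C6 now a methylene end and N2 bearing one methyl group beside the double bond, and `N[O:4][CH3:5]`, with O4 now bearing a methyl group beside its amino group. Measured from the minimum at the reactant end of the path, the two barriers share one level, B3LYP-D3(BJ)/def2-SVP in the gas phase, which also gave geometries and harmonic frequencies; in this class one molecule passes through the saddle point. To the electronic barrier is added the change in zero-point energy, the energy that a molecule's vibrations keep even at absolute zero. This step has an electronic barrier of 87.4 kcal/mol; with zero-point energy it stands at 83.4 kcal/mol: a correction of -4.0 kcal/mol. In the 134 steps counted for this class the median correction is -3.2 kcal/mol, four in five from -4.0 kcal/mol to -2.3 kcal/mol; this step's correction lies at the lower end of that range. An estimate for a further step of the class: its electronic barrier with 3.2 kcal/mol taken off, give or take 0.9 kcal/mol; at least four counted steps in five bear that out. Tried on this step: 87.4 kcal/mol with 3.2 kcal/mol taken off comes to 84.2 kcal/mol; the calculation gives 83.4 kcal/mol: 0.8 kcal/mol off, inside the margin.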